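Take the reaction as drawn: `CC[C:8]#[N+:3][CH2-:2].C1[CH:5]=[CH:7]1>>CC[C:8]1=[N:3][CH2:2][C@@H:7]2C[C@H:5]12`. What sits on the reacting atoms? You can read that straight off the line. On the left stands `[CH2-:2][N+:3]#[C:8]CC`, a chain of three atoms, C8, N3 and C2. C8 carries an ethyl group, and that group is its one substituent. N3 stands in the middle of the chain, bears a formal positive charge and has no substituent of its own. C2 is a methylene end: two hydrogens and a formal negative charge. The two ends of the chain are therefore different, with an ethyl group on C8 and hydrogens alone on C2.

And the other molecule? It is `[CH:7]1=[CH:5]C1`, cyclopropene, with a three-membered ring. Its two reacting atoms are C5 and C7, joined by the double bond. Each of them carries one hydrogen, and both are attached to the same ring methylene group, which is the atom next to them on either side. As drawn, C5 and C7 bear the same groups.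

The step drawn here, read from left to right, is a 1,3-dipolar cycloaddition of a nitrile ylide to an alkene.

Now, what has to change? Follow the atoms into the product, `CC[C:8]1=[N:3][CH2:2][C@@H:7]2C[C@H:5]12`. Two bonds form: C8-C5 joins the ethyl-bearing end of the chain to one alkene carbon, and C2-C7 joins the methylene end to the other. C5-C7 drops to a single bond. Does any bond break? None does, as drawn: every atom that starts out bonded to a partner stays bonded to it. C2-N3 is drawn as a single bond on both sides.

What do you get? The product holds a five-membered ring fused to a three-membered ring, and the two rings share one bond. In the larger ring you walk from carbon to nitrogen, on to a methylene carbon and then through two ring-fusion carbons back to the start. Look at the groups again. C8 still carries its ethyl group and now has a double bond to N3. C2 is a methylene group between N3 and C7. C5 and C7 each keep their hydrogen and their link to the ring methylene group. The formal charges of the left-hand molecule are gone from the drawn product.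

At B3LYP-D3(BJ)/def2-SVP in the gas phase: electronic energies, counted from the complex of the two partners; a bond's progress is the share made of its change in Wiberg bond order between the path's two ends. The barrier comes to 2.9 kcal/mol, the reaction energy to -95.1 kcal/mol. The saddle point in numbers: C8-C5 2.51 Å (bond order 0.18) and C2-C7 2.61 Å (bond order 0.17). On the mean the two forming bonds have come 16% of their way at the saddle point; the 166 steps of its class computed alike show a median of 23%, eight of ten between 17% and 27%: this step lies at the lower edge of that span, within a point of its end. These steps split at their median reaction energy, -61.9 kcal/mol: the more downhill half has its saddle points at a median of 22%, the other half at 24%: in this class the bonds have come less far at the saddle points of the more downhill steps; this step is of the more downhill half. Three classes, computed alike and ordered by their median reaction energies, each with that median and, behind it, the median of how far the bonds have come at its saddle points: this step's own class, 166 steps: -61.9 kcal/mol, 23%; 37 steps of the kind a transfer of two hydrogens from formic acid to an imine, drawn as one step: -17.3 kcal/mol, 50%; 210 steps of the kind an electrocyclic ring opening of a cyclobutene: -9.5 kcal/mol, 45%. In this step's class the bonds have come within 6 points of the class's median in eight of ten or more of the steps: so much to allow for on a next step of the class; less far the more downhill that next step is. For steps of this kind the more reliable ωB97M-V/def2-TZVP puts the reaction energy about 8 kcal/mol lower than B3LYP-D3(BJ)/def2-SVP does, which would make it about -103 kcal/mol for this step. At ωB97M-V/def2-TZVP the median reaction energy for this step's class would be about -70 kcal/mol in place of -61.9 kcal/mol.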